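`CC(C)(C)[C:4]#[N+:2][CH2-:1].CCO[C:9]#[CH:7]`

A tert-butyl group sits on C4 of `CC(C)(C)[C:4]#[N+:2][CH2-:1]`, and an ethoxy group sits on C9 of `CCO[C:9]#[CH:7]`. The product side holds `CCO[C:9]1=[CH:7][CH2:1][N:2]=[C:4]1C(C)(C)C`.

As drawn, from left to right, this step is a 1,3-dipolar cycloaddition of a nitrile ylide to an alkyne.

What else stands at the reacting atoms? C1, a methylene carbon, bears two hydrogens and a formal negative charge. N2 bears the formal positive charge and stands in a triple bond. The second molecule is an alkyne with an ether oxygen on one of its carbons: that carbon is C9, and C7, the other alkyne carbon, bears one hydrogen.

Which bonds are new on the product side? Two bonds form, C4-C9 and C1-C7. The first links the carbon with the tert-butyl group to the carbon with the ethoxy group; the second links the two carbons that bear hydrogen. The product is one molecule with a five-membered ring that holds one nitrogen atom, and the tert-butyl and ethoxy groups stand on adjacent ring carbons.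

Which bonds are gone? No bond breaks. C9-C7 drops from a triple to a double bond, and the triple bond at N2 is drawn as a double bond in the ring.

What becomes of the formal charges? The product is drawn with none.

The class is one in which two molecules become one; both reaction energies are differences between the separate, relaxed molecules of the two sides, product side less reactant side; the geometries, the harmonic frequencies and the energies all come from one level, B3LYP-D3(BJ)/def2-SVP in the gas phase; free energies are for ideal gases at 298.15 K, each species at 1 atm.

The electronic reaction energy of this step, -103.2 kcal/mol, becomes -82.0 kcal/mol in free energy: the correction amounts to +21.2 kcal/mol.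

Two molecules end as one, so free motion has turned into vibration: the entropy term alone comes to +16.9 kcal/mol; zero-point energy and thermal enthalpy make up the other +4.3 kcal/mol of the correction.

Whatever the class, over 22,021 computed steps in which two molecules become one, the largest with 28 non-hydrogen atoms, the median of the corrections is +18.1 kcal/mol and four in five fall between +16.1 kcal/mol and +19.7 kcal/mol; without a class to go by, the estimate is the electronic reaction energy plus 18.1 kcal/mol, give or take 2.0 kcal/mol. That count is mostly of cycloadditions, though, and a whole class of any kind can lie outside its margin, often at about 15 kcal/mol.

Narrowed to this class (296 counted steps) the median correction is +19.5 kcal/mol and four in five fall between +18.7 kcal/mol and +20.5 kcal/mol; this step's own correction lies over that range.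

The reaction energy in free energy of a further step of this class is estimated by its electronic reaction energy plus 19.5 kcal/mol, the margin being 1.0 kcal/mol, that range's farthest reach from its median; both margins are on the correction between the two kinds of energy, neither on the level's own error.

For this step the coarser estimate is -85.1 kcal/mol, the computed value -82.0 kcal/mol: 3.1 kcal/mol away, outside the coarser rule's margin of 2.0 kcal/mol.

With the class's median instead, -103.2 kcal/mol plus 19.5 kcal/mol makes -83.7 kcal/mol, 1.7 kcal/mol away from the computed -82.0 kcal/mol, outside the class's margin of 1.0 kcal/mol; of the two the class's rule lands nearer.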